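`COc1ccc([C:3](=[O:6])[Si:5](C)(C)C)cc1>>COc1ccc([C:3][O:6][Si:5](C)(C)C)cc1`

`C[Si:5](C)(C)[C:3](c1ccc(C(F)(F)F)cc1)=[O:6]>>C[Si:5](C)(C)[O:6][C:3]c1ccc(C(F)(F)F)cc1`

Read from left to right, both reactions drawn here are of one class: each is a 1,2-shift of silicon from carbon to oxygen in an acylsilane.

The single change between the two structures lies in the group on C3: a 4-methoxyphenyl group in the 4-methoxyphenyl member, a 4-(trifluoromethyl)phenyl group in the 4-(trifluoromethyl)phenyl member. Each reactant has a carbonyl group, with C3 double-bonded to O6, and C3 carries two single bonds besides, one to a carbon of the benzene ring and one to Si5. Three methyl groups complete the trimethylsilyl group on Si5. In both reactions Si5-O6 forms and Si5-C3 breaks, and C3-O6 drops to a single bond. The varied group is bonded directly to C3, an atom that has a bond break in this step. Within that group, the methoxy group or the trifluoromethyl group stands para to the ring carbon attached to C3, three ring bonds away from it, and is bonded to none of the labelled atoms. Each product is a neutral carbene. Its C3 has two bonds, one to the benzene ring and one to O6, and O6 links C3 to Si5, so the trimethylsilyl group now stands on oxygen. The product of the 4-methoxyphenyl member carries the methoxy group on its ring, and the product of the 4-(trifluoromethyl)phenyl member carries the trifluoromethyl group.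

Every barrier below is an electronic energy in the gas phase; for either member a barrier is the height above the reactant at its lowest located minimum; which barrier is the lower is said only for gaps over 1.0 kcal/mol; one set of geometries, from B3LYP-D3(BJ)/def2-SVP, serves both levels. For the 4-methoxyphenyl member the barrier at B3LYP-D3(BJ)/def2-SVP is 34.1 kcal/mol, for the 4-(trifluoromethyl)phenyl member it is 35.8 kcal/mol: the 4-methoxyphenyl member has the lower barrier, by 1.7 kcal/mol. At B3LYP-D3(BJ)/def2-TZVP the barrier is 30.7 kcal/mol for the 4-methoxyphenyl member and 32.6 kcal/mol for the 4-(trifluoromethyl)phenyl member: the 4-methoxyphenyl member has the lower barrier, by 1.9 kcal/mol. Going from B3LYP-D3(BJ)/def2-SVP to B3LYP-D3(BJ)/def2-TZVP, the barrier of the 4-methoxyphenyl member moves by -3.4 kcal/mol, that of the 4-(trifluoromethyl)phenyl member by -3.2 kcal/mol; the 4-(trifluoromethyl)phenyl member's barrier less the 4-methoxyphenyl member's makes a gap of +1.7 kcal/mol before the change and of +1.9 kcal/mol after, a move of 0.2 kcal/mol. Over 98 counted pairs, made of 80 reactions of this class, the same change of level moves a barrier by 3.5 kcal/mol in the median and a pair's gap by 0.2 kcal/mol, sizes without sign; eight of ten gaps move by 0.5 kcal/mol or less; among the 60 pairs with a called gap at B3LYP-D3(BJ)/def2-SVP the order is the same at B3LYP-D3(BJ)/def2-TZVP for 57, the other way round for none and too close to call for 3; the count takes in this pair too. Turning to a further pair of the class, take the gap at B3LYP-D3(BJ)/def2-SVP as the estimate of the gap at B3LYP-D3(BJ)/def2-TZVP, usually to within 0.5 kcal/mol; a barrier by itself moves by 3.5 kcal/mol in the median, at least twice as far as a gap (0.2 kcal/mol); what is counted is what the change of level does to a pair's gap, not the error of either level. For this pair the gap's move is 0.2 kcal/mol: within the 0.5 kcal/mol that covers eight cases of ten; the order of the two holds, with the 4-methoxyphenyl member the lower at B3LYP-D3(BJ)/def2-SVP as at B3LYP-D3(BJ)/def2-TZVP.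

How often such an estimate holds was counted on some computed cases of the class; for further cases it may hold less often.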